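`C[n:4]1c[cH:8][cH:5][cH:7]1`

Let us circle the ring in which the bonds change: at the saddle point the reacting atoms form a ring of three, namely C8, C5 and the hydrogen H8 that bridges them. We draw the starting material, `Cn1cccc1`, and with labels it is `C[n:4]1c[cH:8][cH:5][cH:7]1`. It is a five-membered ring with a methyl group on N4. C7 is bonded to N4 and to C5, and C5 is bonded to C8, which carries H8.

Now the step. H8 moves from C8 to the neighbouring carbon C5. In bond terms, C8-H8 breaks and C5-H8 forms. We write the product as `C[N:4]1C=[C-:8][CH2:5][CH+:7]1`. As drawn, C8 is left with no hydrogen and a formal negative charge, C5 now holds two hydrogens, and C7 carries a formal positive charge next to N4. The methyl group and the remaining ring carbon keep their hydrogens.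

The saddle point and the minima on both sides of it are optimised at B3LYP-D3(BJ)/def2-SVP in the gas phase. Every other level we write on the board is a single point on those geometries.

So what is open? How high is the climb for this hydrogen shift? How much does that number move when we leave the geometries alone and change the level? Does the dispersion term do anything to it?

Here we fix our convention: unless something else is named, an energy here is an electronic energy at B3LYP-D3(BJ)/def2-SVP in the gas phase, and a barrier is counted from the minimum at the reactant end of the path.

We begin with the shifts, one level after another. We start with the same level stripped of its dispersion term, and the calculation gives that at B3LYP-D3(BJ)/def2-SVP, in electronic energy, the D3(BJ) dispersion term moves the barrier, counted from the minimum at the reactant end of the path, by 0.0 kcal/mol, which counts as about the same.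

Next we go to the first of the two levels with another basis set. The calculation gives that in electronic energy in the gas phase, the change from B3LYP-D3(BJ)/def2-SVP to M06-2X/def2-TZVP//B3LYP-D3(BJ)/def2-SVP lowers the barrier, counted from the minimum at the reactant end of the path, by 1.8 kcal/mol.

Then comes the remaining level, where the calculation gives that in electronic energy in the gas phase, the change from B3LYP-D3(BJ)/def2-SVP to ωB97M-V/def2-TZVP//B3LYP-D3(BJ)/def2-SVP lowers the barrier, counted from the minimum at the reactant end of the path, by 2.8 kcal/mol.

With the shifts on the board, we write down the barriers themselves, in the same order of levels. According to the calculation, on the geometries optimised at B3LYP-D3(BJ)/def2-SVP, the saddle point's and those of the minima on both sides, the barrier in electronic energy above the minimum at the reactant end of the path in the gas phase comes to 84.6 kcal/mol at B3LYP-D3(BJ)/def2-SVP, 84.5 kcal/mol at B3LYP/def2-SVP, 82.7 kcal/mol at M06-2X/def2-TZVP and 81.8 kcal/mol at ωB97M-V/def2-TZVP.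

What about the far end of the path, the charge-separated structure we drew? At the geometry's own level the calculation gives a reaction energy of 77.5 kcal/mol in electronic energy between the minima at the two ends of the path at B3LYP-D3(BJ)/def2-SVP in the gas phase. Stripped of the dispersion term, it gives a reaction energy of 77.5 kcal/mol in electronic energy between the minima at the two ends of the path at B3LYP/def2-SVP//B3LYP-D3(BJ)/def2-SVP in the gas phase. Moving on along our row of levels, the calculation gives a reaction energy of 76.2 kcal/mol in electronic energy between the minima at the two ends of the path at M06-2X/def2-TZVP//B3LYP-D3(BJ)/def2-SVP in the gas phase. For the remaining entry in the row, the calculation gives a reaction energy of 74.3 kcal/mol in electronic energy between the minima at the two ends of the path at ωB97M-V/def2-TZVP//B3LYP-D3(BJ)/def2-SVP in the gas phase.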